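`C[CH2:6][OH:3].COc1ccccc1[C:1](C(F)F)=[O:5]>>C[CH:6]=[O:3].COc1ccccc1[C@H:1](C(F)F)[OH:5]`

`C[CH2:6][OH:3].FC(F)[C:1](c1ccco1)=[O:5]>>C[CH:6]=[O:3].FC(F)[C@H:1](c1ccco1)[OH:5]`

The two reactions shown share their class: either one, taken from left to right as drawn, is an uncatalysed transfer of two hydrogens from an alcohol to a carbonyl group.

In the 2-methoxyphenyl member and the 2-furyl member alike, ethanol stands on the left-hand side with a ketone, and acetaldehyde stands on the right-hand side with an alcohol. Each ketone has its carbonyl carbon, C1, bonded to a difluoromethyl group. In ethanol, C6 carries H6 and O3 carries H3.

The bench chemist's bookkeeping is the same for both reactions. The right-hand side has two bonds that the left-hand side lacks: H6-C1 and H3-O5. Two bonds of the left-hand side are gone: H6-C6 and O3-H3. C1-O5 drops to a single bond, and C6-O3 rises to a double bond.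

The one thing changed is the ring group of the ketone and of the alcohol made from it. The 2-methoxyphenyl group is a six-membered carbon ring with a methoxy group on the ring carbon next to the point of attachment. The 2-furyl group is a five-membered ring of four carbons and one oxygen, attached through a ring carbon next to that oxygen. On each side of each reaction, this group sits directly on C1, an atom whose bonds change. The methoxy group and the ring oxygen lie further off, each at a ring position next to the carbon bonded to C1. Ethanol and acetaldehyde carry neither group, and C6 and O3 lie in a separate molecule from it on both sides.

One definition serves both members: right-hand side less left-hand side, taken between the separate, relaxed molecules of the two sides; only the medium changes; the reaction energies stay electronic and at B3LYP-D3(BJ)/def2-SVP; structures are not part of the comparison: reactants and products are the gas-phase ones in both media; two reaction energies within 1.0 kcal/mol of each other are too close to call; otherwise the more negative one is named as the lower.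

The 2-methoxyphenyl member's reaction energy in the gas phase amounts to -4.2 kcal/mol, the 2-furyl member's to -0.3 kcal/mol; the difference comes to 3.9 kcal/mol, and the lower value belongs to the 2-methoxyphenyl member.

In a conductor-like polarizable continuum model of toluene the reaction energy of the 2-methoxyphenyl member is -4.0 kcal/mol and that of the 2-furyl member -0.4 kcal/mol, so that the 2-methoxyphenyl member lies 3.6 kcal/mol lower.

Subtracting the 2-methoxyphenyl member's reaction energy from the 2-furyl member's gives the energy of a formal exchange: the 2-furyl member's reaction forwards, the 2-methoxyphenyl member's backwards.

Putting the conductor-like model of toluene in place of the gas phase shifts the 2-methoxyphenyl member's reaction energy by +0.2 kcal/mol and the 2-furyl member's by -0.1 kcal/mol; that takes the difference from +3.9 kcal/mol to +3.6 kcal/mol: a change of 0.3 kcal/mol.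

For 242 pairs from 215 reactions of the class, the median sizes are 0.5 kcal/mol for the shift of a reaction energy and 0.3 kcal/mol for the change of a difference; in eight pairs out of ten the change stays at 0.6 kcal/mol or less; of 153 pairs with a lower member in the gas phase, that member is still the lower in the conductor-like model of toluene in 146, the other one in none, and the call is too close in 7; this pair was itself counted.

If the pair is a new one of this class, estimate the difference in the conductor-like model of toluene by the one in the gas phase; eight times out of ten the two lie within 0.6 kcal/mol; in 146 of the 153 ranked pairs the lower member stays the same; single reaction energies are shifted more, but less than twice as much: 0.5 kcal/mol against 0.3 kcal/mol in the median; agreement between the two settings is counted; the accuracy of the continuum model is a separate matter.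

The rule, applied to this pair, misses by 0.3 kcal/mol, within the 0.6 kcal/mol allowed; the ranking is the same both times: the 2-methoxyphenyl member lies lower in the gas phase and in the conductor-like model of toluene.

How often such an estimate holds was counted on some computed cases of the class; for further cases it may hold less often.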